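Exam question: which bonds change when a para-chlorophenyl nitrile sulfide meets an alkyne aldehyde, and how high is the barrier of the step?

In `Clc1ccc([C:6]#[N+:4][S-:8])cc1.C[C:5]#[C:2]C=O>>C[c:5]1[c:6](-c2ccc(Cl)cc2)[n:4][s:8][c:2]1C=O`, C6 carries the para-chlorophenyl ring and stands in a triple bond to N4. N4 bears the formal plus charge, and S8, bonded to N4 alone, bears the formal minus charge. C6, N4 and S8 thus make a chain of three atoms whose ends are C6 and S8. In the other partner the triple bond joins C5, which carries a methyl group, to C2, which carries the aldehyde group. Each partner has two different ends, so two orientations of joining can be drawn, and the product as drawn is one of them. In that orientation C6 bonds to C5, the carbon with the methyl group, and S8 bonds to C2, the carbon with the aldehyde group. Two bonds form: C6-C5 and S8-C2. Nothing leaves, and every atom of both partners stands in the product. The product is an isothiazole, a five-membered ring of three carbons, one nitrogen and one sulfur. Read around the ring, the sequence runs from C6 with its aryl group to N4, S8, C2 with its aldehyde group and C5 with its methyl group, and C5 is bonded back to C6. The aldehyde group therefore stands on the ring carbon bonded to sulfur, and the methyl group stands on the ring carbon flanked by the other two ring carbons. The para-chlorophenyl ring, the methyl group and the aldehyde group keep their bonds to C6, C5 and C2.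

Energies are electronic, at B3LYP-D3(BJ)/def2-SVP; the barrier is counted from the complex of the two partners; each number in a solvent rests on single points at the gas-phase geometries and is set against the gas phase; 0.5 kcal/mol or less counts as about the same. The calculation gives the step a barrier of 17.0 kcal/mol in the gas phase. The conductor-like model lowers the barrier by 0.8 kcal/mol in acetonitrile and lowers it by 0.4 kcal/mol in toluene: the second counts as about the same as in the gas phase. SMD lowers the barrier by 0.2 kcal/mol in acetonitrile and raises it by 0.6 kcal/mol in toluene: the first counts as about the same as in the gas phase. Between the conductor-like model and SMD the barrier differs most for toluene: by 1.0 kcal/mol, SMD's being the higher. Charges are IAO charges. The labelled atoms are, as drawn, the nitrile carbon C6, its nitrogen N4 and the sulfur S8 of one partner and the alkyne carbons C5 and C2 of the other; C6-C5 and S8-C2 are the new bonds, and the triple bonds C6-N4 and C5-C2 stand as ring bonds in the product. Signs aside, the labelled atoms bear about as much charge at the transition state as at the reactant end of the path. Take 100 steps computed alike whose labelled atoms bear about as much charge, signs aside, at the transition state: acetonitrile in the conductor-like model lowers the barrier in 48 of them, leaves it about the same in 35 and raises it in 17; this step is among the 48 with the lower barrier; in SMD acetonitrile leaves this step's barrier about the same.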